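`Fc1ccc([C:3]#[N+:1][O-:6])cc1.Cl[CH:5]=[CH2:9]`

Let us begin with what the drawing hands us. On the left stand two molecules. In the nitrile oxide, C3 carries a para-fluorophenyl ring and has a triple bond to N1. N1 bears a positive formal charge and has a single bond to O6, and O6 bears a negative formal charge. The fluorine stands on the ring at the position opposite C3. In the alkene, C5 carries a chlorine and one hydrogen, C9 is a methylene end with two hydrogens, and a double bond joins C5 to C9.

Here is the step as drawn, with the labels we use throughout: `Fc1ccc([C:3]#[N+:1][O-:6])cc1.Cl[CH:5]=[CH2:9]>>Fc1ccc([C:3]2=[N:1][O:6][C@H:5](Cl)[CH2:9]2)cc1`. The step drawn here, read from left to right, is a 1,3-dipolar cycloaddition of a nitrile oxide to an alkene.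

Reading across the arrow, two bonds form: C3-C9 and O6-C5. C9-C5 drops to a single bond, and C3-N1 drops to a double bond. Both formal charges are gone on the right. The molecule there holds a ring of five atoms: C3, N1, O6, C5 and C9. The chlorine stays on C5, so that carbon now bears chlorine, hydrogen, O6 and C9, four different groups. The fluorophenyl ring stays on C3.

For energies and bond orders we now turn to the calculation. What follows is electronic energy at B3LYP-D3(BJ)/def2-SVP in the gas phase, with each barrier counted from the complex of the two partners, wherever nothing else is named. The bond orders are of Wiberg's kind, in the IAO basis.

Now we can ask what is open. Where does the transition state lie? The transition state is reached at 30% of the stretch of the path in which the bonds change. The bonds to watch are C3-C9 and O6-C5: the point at 30% of the stretch of the path in which the bonds change has an electronic energy at B3LYP-D3(BJ)/def2-SVP in the gas phase of 16.7 kcal/mol above the complex of the two partners, with 2.18 Å for C3-C9 (bond order 0.32), 2.39 Å for O6-C5 (0.20).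

The calculation puts the cost of the step at a 16.7 kcal/mol barrier at B3LYP-D3(BJ)/def2-SVP in the gas phase, in electronic energy, above the complex of the two partners. Beside it stands an 18.9 kcal/mol barrier at ωB97M-V/def2-TZVP//B3LYP-D3(BJ)/def2-SVP in the gas phase, in electronic energy, above the complex of the two partners.

How far have the forming bonds come at the transition state? At the transition state the two forming bonds stand, on average, at 26% of their change in bond order; under 40% counts as early and over 60% as late, so it is early; the per cent of the stretch measures something else, the place on the way.

And do C3-C9 and O6-C5 change together or one after the other? Along the path C3-C9 changes before O6-C5. C3-C9 reaches half of its change at 41% of the stretch of the path in which the bonds change, and O6-C5 reaches half of its change at 59% of that stretch. The path has a single stage.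

Our eyes stay on C3-C9 and O6-C5: the point at 77% of the stretch of the path in which the bonds change has an electronic energy at B3LYP-D3(BJ)/def2-SVP in the gas phase of 13.6 kcal/mol below the complex of the two partners, with 1.61 Å for C3-C9 (bond order 0.93), 1.88 Å for O6-C5 (0.68). The point at 77% of that stretch is not the path's end: its energy stands 26.0 kcal/mol above the minimum at the product end of the path. The step carries a reaction energy of -39.6 kcal/mol at B3LYP-D3(BJ)/def2-SVP in the gas phase, in electronic energy, between the minima at the two ends of the path. On the same geometries the more reliable ωB97M-V/def2-TZVP gives this step a reaction energy of -48.7 kcal/mol.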